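Which bonds have to be made and broken in `C/[N:3]=[CH:6]/[N-:4][N+:1]#[C:2]C1CCC1>>C[n:3]1[cH:6][n:4][n:1][c:2]1C1CCC1`? As drawn, from left to right, this step is a ring closure of an N-imidoyl nitrile imine to a 4H-1,2,4-triazole. C2-N3 is the one bond that forms, and as drawn no bond breaks.

What stands at the atoms of the open chain? N3 bears a methyl group and is double-bonded to C6. C6 bears one hydrogen and a single bond to N4. N4 carries the formal negative charge and is joined to N1, which carries the formal positive charge. N1 is triple-bonded to C2, and C2 bears the cyclobutyl ring.

How do the drawn bonds of the chain rearrange? C6-N3 drops to a single bond, N4-C6 rises to a double bond, and the triple bond C2-N1 drops to a double bond.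

What is new in the product? `C[n:3]1[cH:6][n:4][n:1][c:2]1C1CCC1` has a ring of five atoms, closed by C2-N3. N3 now bears its methyl group and two ring bonds, and neither formal charge remains.

Gas phase, electronic energies, barriers from the reactant at its lowest located minimum; the geometries come from B3LYP-D3(BJ)/def2-SVP. At B3LYP/def2-SVP this step's barrier is 7.1 kcal/mol, at B3LYP-D3(BJ)/def2-SVP 6.4 kcal/mol: a move by -0.7 kcal/mol. The moves of 65 steps computed alike in its class have the median -1.5 kcal/mol; between -1.7 kcal/mol and -1.1 kcal/mol fall eight of ten moves: this step lies over the upper end of that span. What carries over to a next step computed alike is the barrier at B3LYP/def2-SVP plus the class's median, with an allowance of 0.4 kcal/mol, as an estimate of the barrier at B3LYP-D3(BJ)/def2-SVP: in eight of ten cases or more a counted step stayed within the allowance. Left as it stands, this step's 7.1 kcal/mol at B3LYP/def2-SVP lies 0.7 kcal/mol from its barrier at B3LYP-D3(BJ)/def2-SVP; once the median is added the distance is 0.8 kcal/mol (the sum: 5.6 kcal/mol): outside the allowance; on this step the median added makes the miss larger, not smaller. The 65 steps counted do not include this step.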